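`C1CC[S:5]CC1.C[CH2:7][F:3]`

What exactly do people mean by "the barrier" when one saddle point can be quoted as several different numbers?

Let us look at the molecules before any energy. The sulfide is a saturated ring of six atoms. Its sulfur, S5, carries two ring methylene groups and nothing else. The alkyl halide is a chain of two carbons. C7 is its methylene carbon, bonded to a methyl group, two hydrogens and F3. Here is the step as drawn: `C1CC[S:5]CC1.C[CH2:7][F:3]>>C[CH2:7][S+:5]1CCCCC1.[F-:3]`. On the right S5 has three carbons attached and a positive charge, the ethyl group is joined to it through C7, and F3 stands alone as fluoride with a negative charge. Two bonds change: S5-C7 forms and C7-F3 breaks. The step drawn here, read from left to right, is a bimolecular alkylation of a sulfide by an alkyl halide to a sulfonium salt.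

So when we speak of its barrier, three things are open. How high does the saddle point between these two sides lie? From which starting point is that height counted? And how much does the number depend on the level of theory that supplies it?

Start with one convention: the level is ωB97M-V/def2-TZVP//B3LYP-D3(BJ)/ma-def2-SVP (with p functions on hydrogen) in a conductor-like polarizable continuum model of acetonitrile and the energies are given in electronic energy, unless something else is named; a barrier is counted from the separated molecules; the geometries were optimised in that medium too. For this saddle point the calculation finds a barrier of 34.3 kcal/mol in electronic energy above the separated molecules at ωB97M-V/def2-TZVP//B3LYP-D3(BJ)/ma-def2-SVP (with p functions on hydrogen) in a conductor-like polarizable continuum model of acetonitrile.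

Two partners offer two places to start from. Taken from the other one, the climb comes out as a barrier of 36.5 kcal/mol in electronic energy above the complex of the two partners at ωB97M-V/def2-TZVP//B3LYP-D3(BJ)/ma-def2-SVP (with p functions on hydrogen) in a conductor-like polarizable continuum model of acetonitrile. How far apart do the two zeros lie at the level of the geometries? Counted from the complex of the two partners the barrier in electronic energy at B3LYP-D3(BJ)/ma-def2-SVP (with p functions on hydrogen) in a conductor-like polarizable continuum model of acetonitrile is 2.7 kcal/mol higher than counted from the separated molecules. One caution: in a basis of this size each partner borrows the other's basis functions once the two are close, which lowers the complex and the transition state by a few kcal/mol against the separated molecules (basis-set superposition).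

Next come the same structures under other levels of theory. On the geometries optimised at B3LYP-D3(BJ)/ma-def2-SVP (with p functions on hydrogen), the saddle point's and those of the minima on both sides, the barrier in electronic energy above the separated molecules in a conductor-like polarizable continuum model of acetonitrile comes to 26.6 kcal/mol at B3LYP-D3(BJ)/ma-def2-SVP (with p functions on hydrogen), 28.5 kcal/mol at B3LYP-D3(BJ)/def2-TZVP, 32.0 kcal/mol at PBE0-D3(BJ)/def2-TZVP, 34.7 kcal/mol at ωB97X-D/def2-TZVP and 34.3 kcal/mol at ωB97M-V/def2-TZVP.

What remains is the product end of the path and how it compares with the reactant end. The step has a 7.7 kcal/mol reaction energy in electronic energy between the minima at the two ends of the path at B3LYP-D3(BJ)/ma-def2-SVP (with p functions on hydrogen) in a conductor-like polarizable continuum model of acetonitrile. The step shows an 11.4 kcal/mol reaction energy in electronic energy between the minima at the two ends of the path at ωB97M-V/def2-TZVP//B3LYP-D3(BJ)/ma-def2-SVP (with p functions on hydrogen) in a conductor-like polarizable continuum model of acetonitrile.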